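How high is the barrier to turning this amide about its central link? Here's the drawing, with labels: `c1c(cc(C[N:1]2C(=O)c3c(C2=[O:5])cccc3)[c:2]([NH:9][C:4](=[O:3])[c:6]2c(ccc[n:7]2)O)[cH:10]1)Cl`. Reading it off: C4 is the carbonyl carbon, holding O3 and the pyridine ring through C6, and N7 sits in that ring next to C6. N9 holds H9 and the chlorinated benzene ring through C2, whose neighbouring ring carbon carries a methylene arm out to N1 of the phthalimide, with O5 on its carbonyl. The moving part is C4-N9. The step is a rotation around the carbon-nitrogen bond of an N-aryl amide. Both ends of the step are drawn alike, and the whole job is the motion. The neural network potential OrbMol v2 provided energies and structures.

The forecaster began with the amide link, reasoning that turning C4-N9 broke the overlap between the nitrogen lone pair and the carbonyl, that N9 pyramidalised at the top and that the axis stretched toward a single bond. The aryl group on N9 already drew on that lone pair, which suggested an intrinsic barrier somewhat lower than in a simple alkyl amide. At the outset the forecaster saw an unusual cis-type form, with the ring bearing C2 beside the pyridine, N7 unable to accept a hydrogen bond from H9, and H9 finding partial consolation by reaching toward O5 through the methylene arm. At the finish H9 pointed at N7 in a favoured contact, while the ring hydroxyl kept donating to O3, polarising the amide and stiffening the rotation a little. The finish therefore looked clearly downhill, by the usual cis-trans preference plus the new hydrogen bond, minus whatever the outset gained from O5. The barrier from the higher-lying outset looked moderate, and the forecaster derived it by subtracting that drop from a figure estimated from the finish side.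

Now for the calculation. The measure is gas-phase electronic energy, from the starting form. The calculation gives a barrier of 10.9 kcal/mol. One initial conformer underlies the barrier. On the barrier the forecaster gave 13.5 kcal/mol, which is 2.6 kcal/mol too high. The saddle also leaves a barrier of 13.2 kcal/mol for the way back. The second minimum sits 2.3 kcal/mol below the first. The guess of -7.0 kcal/mol for the end minus the start was 4.7 kcal/mol too low. The potential approximates ωB97M-V in def2-TZVPD.

Next, the motion itself. H9 and C2 trade places: H9 is on the side of O3 at the outset, C2 at the finish. The torsion O3-C4-N9-H9 is about 5° at the outset, 113° at the top and about 180° at the finish, and at the outset the dihedral angle O3-C4-N9-C2 is about -170°, at the top -114°, at the finish about -5°. At the top both groups on N9 lean away from O3, one on each face of the carbonyl plane. At the top C4-N9 measures 1.42 Å; it is 1.36 Å at the outset and 1.35 Å at the finish. The guess for the axis at the transition state, 1.43 Å, ended up 0.01 Å too long. At the top the angle sum at N9 comes to about 340°; it is 360° at the outset and 360° at the finish. C4-C6 is 1.49 Å at all three points. The group joined through N9-C2 turns as well. The tilt about N9-C2, counted from flat, goes from about 70° at the outset to about 35° at the top and to about 30° at the finish. The departure from flat about C4-C6 reads about 5° at the top, against about 10° at the outset and about 5° at the finish.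

Now follow H9 past its neighbours. The contact H9···O5 moves from 2.8 Å at the outset to 2.0 Å at the top and to 3.0 Å at the finish. The distance H9···N1 is 2.7 Å at the top, against 3.3 Å at the outset and 2.3 Å at the finish. The contact H9···N7 measures 2.8 Å at the top, against 3.8 Å at the outset and 2.1 Å at the finish. Last note for the file. Only one of the two ways over the top was followed.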